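Which groups sit on or next to the reacting atoms in `CC(C)(c1cc(F)cc(F)c1)[C:5]#[CH:7].Cl[B:3](Cl)[Cl:6]>>CC(C)(c1cc(F)cc(F)c1)/[C:5](=[CH:7]/[B:3](Cl)Cl)[Cl:6]`? C7, the end carbon of the triple bond, carries one hydrogen atom. C5, the other carbon of that bond, carries a carbon with two methyl groups and an aryl group on it. The aryl group is a six-membered phenyl ring with two fluorine atoms, each meta to the point of attachment. B3 carries three chlorine atoms, and one of these is Cl6.

As drawn, from left to right, this step is a haloboration of an alkyne, boron and the halogen adding to one side over four centres.

What are the molecules on the two sides? On the left stand two molecules. One is the terminal alkyne `C#CC(C)(C)c1cc(F)cc(F)c1`, and the other is boron trichloride, `ClB(Cl)Cl`. On the right stands one molecule, the alkene `CC(C)(/C(Cl)=C/B(Cl)Cl)c1cc(F)cc(F)c1`, which holds all the atoms of both partners.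

Which bonds are new on the product side, and which are gone? Two bonds form: C7-B3 joins the end carbon to boron, and C5-Cl6 joins the inner carbon to chlorine. One bond breaks: B3-Cl6 is lost, and Cl6 passes from boron to C5. C7-C5 is a triple bond on the left and a double bond on the right.

What then sits at each end of that double bond? C7 bears its hydrogen atom and a boron atom with two chlorine atoms. C5 bears Cl6 and the carbon with the two methyl groups and the aryl group. B3 and Cl6 are drawn on the same side of the double bond.

Each reaction energy is taken between the separate, relaxed molecules of the two sides; the two levels differ in how the energy is computed, not in the structures: the geometries are those of B3LYP-D3(BJ)/def2-SVP; all energies are electronic energies in the gas phase.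

This step's reaction energy is -24.0 kcal/mol at B3LYP-D3(BJ)/def2-SVP and -20.1 kcal/mol at B3LYP-D3(BJ)/def2-TZVP: the reaction energy shifts by +3.9 kcal/mol.

For this class (87 counted steps), shifts run from +2.4 kcal/mol to +4.2 kcal/mol in eight cases of ten, with a median of +3.3 kcal/mol; this step, one of those counted, lies inside that span.

For a further step in this class, add 3.3 kcal/mol to the value at B3LYP-D3(BJ)/def2-SVP, and the result estimates that step's reaction energy at B3LYP-D3(BJ)/def2-TZVP, usually to within 0.9 kcal/mol, that span's farthest reach from its median; such a margin covers the move from one level to the other and says nothing of the error left at the second.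

On this step: -24.0 kcal/mol plus 3.3 kcal/mol gives -20.7 kcal/mol, against -20.1 kcal/mol at B3LYP-D3(BJ)/def2-TZVP, a gap of 0.6 kcal/mol, inside the margin; the rule aside, 3.9 kcal/mol separates the value at B3LYP-D3(BJ)/def2-SVP from the value at B3LYP-D3(BJ)/def2-TZVP.

How often such an estimate holds was counted on some computed cases of the class; for further cases it may hold less often.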